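How high is the barrier of this step, and what margin do I keep for a further reaction of its class?

Start with the drawing and the groups at the reacting atoms: `C/[N:3]=[C:7](\C)[O:8][c:4]1ccc(-c2ncco2)cc1>>C[N:3]([C:7](C)=[O:8])[c:4]1ccc(-c2ncco2)cc1`.

The step drawn here, read from left to right, is a Chapman rearrangement.

Take the reactant atom by atom. N3 carries a methyl group and is double-bonded to C7. C7 carries a second methyl group and a single bond to O8. O8 links C7 to C4, so the molecule is an aryl imidate, with the aryl group standing on the oxygen end of the imidate unit. C4 bears no hydrogen, and each of the two ring carbons beside it carries one, so neither position next to C4 holds a substituent.

The aryl group is a six-membered benzene ring. A five-membered oxazole ring stands para to the oxygen on that benzene ring, joined through the oxazole carbon that lies between the ring nitrogen and the ring oxygen. The other two oxazole carbons each carry a hydrogen.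

Now read along the chain: C4, O8, C7, N3, four atoms in a row. The two ends of that row are the atoms that become bonded. Four bonds change in this step: one forms, one breaks, and two change their order. C4-N3 forms, joining the ring carbon to the nitrogen. C4-O8 breaks, and the ring carbon is parted from the oxygen. O8-C7 rises to a double bond. C7-N3 drops to a single bond. No atom enters or leaves, so reactant and product are isomers, and the benzene and oxazole rings are drawn alike on both sides.

What is new in the product is a tertiary amide: N3 now bears its methyl group, C7 and the aryl ring through C4, and C7 bears its methyl group and the carbonyl oxygen O8.

Counted from the reactant at its lowest located minimum; in this class one molecule passes through the saddle point; all at B3LYP-D3(BJ)/def2-SVP, geometries and harmonic frequencies too, as an ideal gas at 298.15 K and 1 atm.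

The Gibbs free energy of activation is the electronic barrier plus the changes in zero-point energy and thermal enthalpy, plus the entropy term, which is minus the temperature times the change in entropy.

38.7 kcal/mol in electronic energy, 37.8 kcal/mol in free energy: a correction of -0.9 kcal/mol.

127 reactions counted for the class: a median correction of -1.0 kcal/mol, four in five between -1.7 kcal/mol and -0.5 kcal/mol; here it lies inside that range.

Among these reactions a correction of -1.0 kcal/mol brought the electronic barrier to the one in free energy, within a margin of 0.7 kcal/mol, in at least four cases in five.

Here: 38.7 kcal/mol less 1.0 kcal/mol leaves 37.7 kcal/mol, against 37.8 kcal/mol computed: 0.1 kcal/mol apart, inside the margin.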